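Question: in the step `CCC(=O)C[CH2:9][C:5](C)(C)[Se@@:8](C)=[O:1]>>CCC(=O)C[CH:9]=[C:5](C)C.C[Se:8][OH:1]`, which bonds are new, which are gone, and where does the step stand within its class?

In the reactant, C5 carries two methyl groups and is joined to Se8 and to C9. Se8 carries a methyl group and a double bond to O1, and it is drawn as a stereocentre. C9 carries H9, a second hydrogen and a methylene group attached to the ketone carbonyl, which also bears an ethyl group.

As drawn, from left to right, this step is a selenoxide syn elimination.

One product is `CCC(=O)C[CH:9]=[C:5](C)C`, an unsaturated ketone. In it, C9 bears one hydrogen and the methylene group, C5 bears the two methyl groups, and a double bond joins C9 and C5. The other product is `C[Se:8][OH:1]`, in which Se8 carries the methyl group and O1, and O1 carries the former H9.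

H9 passes from C9 to O1: H9-O1 forms and H9-C9 breaks. C5-Se8 breaks as well, which separates the selenium fragment from the carbon chain. C9-C5 rises to a double bond. The selenium-oxygen bond is drawn double on the left and single on the right.

The comparison is of electronic energies in the gas phase; reaction energies are differences between the separate, relaxed molecules of the two sides; both levels are run on one set of geometries, from B3LYP-D3(BJ)/def2-SVP.

From M06-2X/def2-TZVP to ωB97M-V/def2-TZVP this step's reaction energy goes from 0.0 kcal/mol to 0.6 kcal/mol; the shift is +0.6 kcal/mol.

For this class (151 counted steps), the median shift is +1.0 kcal/mol and eight of ten fall between +0.6 kcal/mol and +1.5 kcal/mol; among those counted, this step lies at the lower end of that span.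

On a further step of the class, the estimate of the reaction energy at ωB97M-V/def2-TZVP is the value at M06-2X/def2-TZVP plus 1.0 kcal/mol, give or take 0.5 kcal/mol, that span's farthest reach from its median; such a margin covers the move from one level to the other and says nothing of the error left at the second.

Worked on this step, 0.0 kcal/mol plus 1.0 kcal/mol makes 1.0 kcal/mol; the value computed at ωB97M-V/def2-TZVP is 0.6 kcal/mol, 0.4 kcal/mol away, inside the margin; the rule aside, 0.6 kcal/mol separates the value at M06-2X/def2-TZVP from the value at ωB97M-V/def2-TZVP.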